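What has to happen to the epoxide ring of `O=C1C[C@H]2[O:4][C@@H:1]12` for the hydrogen on C1 to sit on the oxygen in `[O-]C1=[C+:1][C@H]([OH:4])C1`?

The drawn structures give the bookkeeping. In the reactant, O4 bridges C1 and the neighbouring ring carbon, so a three-membered ether ring is fused to a four-membered carbon ring. C1 carries H1 and is bonded to the carbonyl carbon. In the product, O4 is a hydroxyl oxygen on the neighbouring carbon, while C1 is drawn with a positive formal charge and a double bond to the former carbonyl carbon, whose oxygen is drawn negative. Three bonds change: O4-H1 forms, C1-H1 breaks, and O4-C1 breaks. The reacting atoms C1, O4 and H1 make up a ring of three atoms.

Bond orders (Wiberg, IAO basis) and IAO charges are ours, at B3LYP-D3(BJ)/def2-SVP on the geometries of the data set of Grambow, Pattanaik and Green, as is any energy named at that level. The saddle point and the energies at ωB97X-D3/def2-TZVP are that set's own: enthalpies in the gas phase, each side as the set optimised it. The set checked that the motion of the imaginary mode fits the bonds that change, and it reports no path followed down from the saddle point.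

How long are these three bonds at the saddle point? The optimised structure has lengths of 1.10 Å for O4-H1 and 1.42 Å for C1-H1 and 1.74 Å for O4-C1 at the transition state. For reference, the reactant shows C1-H1 measuring 1.08 Å in the reactant and O4-C1 measuring 1.43 Å, and the hydroxyl bond comes out with O4-H1 measuring 0.97 Å in the product.

How far has each bond come in bond order? For the new bond, O4-H1 has made 61% of its change in bond order at the transition state. For the two breaking bonds, C1-H1 has made 63% of its change in bond order, and O4-C1 has made 63% of its change in bond order. What remains of each is a separate matter: the bond order of O4-C1 at the transition state, 0.67, is larger than that of C1-H1, 0.36.

Where does charge sit while H1 is held between carbon and oxygen? On the hydrogen the analysis finds 0.16 e on H1 in the reactant and 0.32 e on H1 at the transition state. The carbon has -0.01 e on C1 in the reactant and -0.20 e on C1 at the transition state.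

Which side does the saddle point look like? With all three shares in view, on average the three forming and breaking bonds stand at 62% of their change in bond order, and the transition state is late.

How high is the climb? The calculation gives a barrier above the reactant that comes to 69.1 kcal/mol.

How do the two sides compare? The step has a 66.1 kcal/mol reaction energy.

What holds the product in place against the way back? The computed answer is a reverse barrier of 3.0 kcal/mol above the product.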